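Take nothing on trust, and start with what is drawn. In `c1csc([C:7]#[N+:9][O-:1])c1` a thiophene ring is bonded to C7 through the ring carbon next to sulfur. C7 has a triple bond to N9, N9 carries the formal positive charge, and O1 on N9 carries the formal negative one. In `CC(=O)[C:4](C)=[CH2:3]` C4 bears a methyl group and an acetyl group, and its double bond runs to C3, a methylene end. The step as drawn is `c1csc([C:7]#[N+:9][O-:1])c1.CC(=O)[C:4](C)=[CH2:3]>>CC(=O)[C@:4]1(C)[C:7](c2cccs2)=[N:9][O:1][CH2:3]1`.

The step drawn here, read from left to right, is a 1,3-dipolar cycloaddition of a nitrile oxide to an alkene.

Now check the right-hand side atom by atom. C7-C4 forms and O1-C3 forms, so a ring of five atoms closes, running through C4, C7, N9, O1 and C3. C4-C3 drops to a single bond. C7-N9 is drawn triple on the left and double on the right. C4 keeps its methyl and acetyl groups, and C7 keeps the thiophene ring. That much the drawing settles. It is silent on the height of the barrier, on the place of the transition state and on the timing of the two new bonds, and each of these needs testing.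

One convention comes ahead of any height: unless the sentence names something else, read every energy as electronic energy at B3LYP-D3(BJ)/def2-SVP in the gas phase and every barrier as measured from the complex of the two partners. For the bonds, the bond orders are of Wiberg's kind, in the IAO basis and the charges are IAO charges.

Where on the path does the transition state lie? The transition state is reached at 40% of the stretch of the path in which the bonds change. And how far have the bond changes come by then? Judged by how far the bond changes have come at the transition state, 30% on average (under 40% early, over 60% late), the transition state is early; the per cent of the stretch says where it lies on the way, which is another measure. A claim like that deserves a look at the atoms themselves, so what do C7-C4 and O1-C3 show at that spot? The point at 40% of the stretch of the path in which the bonds change has an electronic energy at B3LYP-D3(BJ)/def2-SVP in the gas phase of 16.5 kcal/mol above the complex of the two partners, with 2.26 Å for C7-C4 (bond order 0.26), 2.12 Å for O1-C3 (0.31).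

How high is that saddle point when two treatments are set side by side? The calculation finds a 16.5 kcal/mol barrier above the complex of the two partners, in electronic energy at B3LYP-D3(BJ)/def2-SVP in the gas phase, and beside it stands an 18.2 kcal/mol barrier above the complex of the two partners, in electronic energy at ωB97M-V/def2-TZVP//B3LYP-D3(BJ)/def2-SVP in the gas phase.

Do the two new bonds change in one movement, or does one wait for the other? Along the path O1-C3 and C7-C4 change together. Can that be tested bond by bond, at the midpoint of each? C7-C4 is half changed at 57% of the stretch of the path in which the bonds change, and O1-C3 is half changed at 53% of that stretch.

Look again at C7-C4 and O1-C3 further along the path: what lengths and orders do they reach? The point at 73% of the stretch of the path in which the bonds change has an electronic energy at B3LYP-D3(BJ)/def2-SVP in the gas phase of 2.7 kcal/mol above the complex of the two partners, with 1.89 Å for C7-C4 (bond order 0.67), 1.78 Å for O1-C3 (0.70). The point at 73% of that stretch is not the path's end: its energy stands 31.8 kcal/mol above the minimum at the product end of the path. The step as a whole carries a -29.1 kcal/mol reaction energy between the minima at the two ends of the path, in electronic energy at B3LYP-D3(BJ)/def2-SVP in the gas phase. B3LYP-D3(BJ)/def2-SVP puts this step's reaction energy too high: on the same geometries ωB97M-V/def2-TZVP gives -39.2 kcal/mol.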